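In `CO[C@@H]1[C@@H](C)[C@@H:2]2[CH:8]=[CH:3][C@H:4]1[N:7]=[N:9]2`, C2 and C4 each bear one hydrogen, and N9 and N7 join them through the nitrogen bridge. Neither carbon carries a substituent of its own. The groups sit one atom away: the ring neighbour of C2 bears a methyl group, and the ring neighbour of C4 bears a methoxy group. The whole step is drawn as `CO[C@@H]1[C@@H](C)[C@@H:2]2[CH:8]=[CH:3][C@H:4]1[N:7]=[N:9]2>>CO[C@@H]1[C@@H](C)[CH:2]=[CH:8][CH:3]=[CH:4]1.[N:9]#[N:7]`.

The step drawn here, read from left to right, is a retro-Diels-Alder loss of dinitrogen from the bridged adduct of an azine and an alkene or allene.

Setting the two sides against each other, C2-N9 and N7-C4 break, and N9-N7 rises to a triple bond. C2-C8 rises to a double bond, C4-C3 rises to a double bond, and C3-C8 drops to a single bond. The remaining carbon ring holds the methyl and methoxy groups on two neighbouring saturated carbons. The saddle point and the minima on both sides were optimised at B3LYP-D3(BJ)/def2-SVP, and every other level named below is a single point on those geometries. How high does the saddle point stand above the reactant? What energy separates the two ends of the path? How far does each number differ from level to level?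

What follows is electronic energy at B3LYP-D3(BJ)/def2-SVP in the gas phase, with each barrier counted from the reactant at its lowest located minimum, wherever nothing else is named. Passage from the reactant to the saddle point takes a 6.5 kcal/mol barrier at B3LYP-D3(BJ)/def2-SVP in the gas phase, in electronic energy, above the reactant at its lowest located minimum. The first of the single points places the same saddle point at a 9.3 kcal/mol barrier at M06-2X/6-31G(d)//B3LYP-D3(BJ)/def2-SVP in the gas phase, in electronic energy, above the reactant at its lowest located minimum. Next comes a 10.2 kcal/mol barrier at PBE0-D3(BJ)/def2-SVP//B3LYP-D3(BJ)/def2-SVP in the gas phase, in electronic energy, above the reactant at its lowest located minimum. Two remaining levels share a basis set, and the first of this pair gives a 9.8 kcal/mol barrier at ωB97M-V/def2-TZVP//B3LYP-D3(BJ)/def2-SVP in the gas phase, in electronic energy, above the reactant at its lowest located minimum. Its partner gives a 10.1 kcal/mol barrier at ωB97X-D/def2-TZVP//B3LYP-D3(BJ)/def2-SVP in the gas phase, in electronic energy, above the reactant at its lowest located minimum.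

The path ends in the separate molecules `CO[C@H]1C=CC=C[C@@H]1C` and `N#N`. For these two products, the optimisation's own level gives a reaction energy of -33.8 kcal/mol at B3LYP-D3(BJ)/def2-SVP in the gas phase, in electronic energy, between the separate, relaxed molecules of the two sides. The first two single points give a reaction energy of -32.9 kcal/mol at M06-2X/6-31G(d)//B3LYP-D3(BJ)/def2-SVP in the gas phase, in electronic energy, between the separate, relaxed molecules of the two sides and a reaction energy of -25.5 kcal/mol at PBE0-D3(BJ)/def2-SVP//B3LYP-D3(BJ)/def2-SVP in the gas phase, in electronic energy, between the separate, relaxed molecules of the two sides. The pair with the shared basis set gives a reaction energy of -37.3 kcal/mol at ωB97M-V/def2-TZVP//B3LYP-D3(BJ)/def2-SVP in the gas phase, in electronic energy, between the separate, relaxed molecules of the two sides and a reaction energy of -37.6 kcal/mol at ωB97X-D/def2-TZVP//B3LYP-D3(BJ)/def2-SVP in the gas phase, in electronic energy, between the separate, relaxed molecules of the two sides.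

Now the barriers again, each beside that of the optimisation, in the same order. For the first single point, set against B3LYP-D3(BJ)/def2-SVP, M06-2X/6-31G(d)//B3LYP-D3(BJ)/def2-SVP raises the barrier, counted from the reactant at its lowest located minimum, by 2.8 kcal/mol; both barriers are in electronic energy in the gas phase. For the second, set against B3LYP-D3(BJ)/def2-SVP, PBE0-D3(BJ)/def2-SVP//B3LYP-D3(BJ)/def2-SVP raises the barrier, counted from the reactant at its lowest located minimum, by 3.7 kcal/mol; both barriers are in electronic energy in the gas phase. Within the pair, set against B3LYP-D3(BJ)/def2-SVP, ωB97M-V/def2-TZVP//B3LYP-D3(BJ)/def2-SVP raises the barrier, counted from the reactant at its lowest located minimum, by 3.3 kcal/mol; both barriers are in electronic energy in the gas phase. For its partner, set against B3LYP-D3(BJ)/def2-SVP, ωB97X-D/def2-TZVP//B3LYP-D3(BJ)/def2-SVP raises the barrier, counted from the reactant at its lowest located minimum, by 3.6 kcal/mol; both barriers are in electronic energy in the gas phase.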